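Reactant and product as drawn: `[H]/[N:7]=[C:5](/[C:2]#C)[NH2:4]>>C#[C:2][NH:7][C-:5]=[NH2+:4]`. In the reactant C5 carries three neighbours: C2, the inner carbon of the ethynyl group; N4, an amino nitrogen with two hydrogens; and N7, an imine nitrogen with one hydrogen, joined to C5 by the double bond. In the product the ethynyl group stands on N7, which keeps its hydrogen and now sits between C2 and C5. C5 carries a formal negative charge and N4 a formal positive charge, so the product as drawn has two neighbouring charged atoms and is neutral overall.

Now the bookkeeping of bonds. N7-C2 forms and C5-C2 breaks, so the ethynyl group moves from carbon to the neighbouring nitrogen. C5-N7 drops to a single bond, and C5-N4 gains double-bond character. The triple bond of the ethynyl group is drawn on both sides of the arrow. C2 has one partner swapped: C5 for N7.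

What is open? Where along the path does the transition state lie? How high does it stand? Do N7-C2 and C5-C2 change together, or one after the other? And how much energy separates the two ends of the path?

Conventions for everything below: energies are given in electronic energy at B3LYP-D3(BJ)/def2-SVP in the gas phase, unless something else is named, and a barrier is counted from the minimum at the reactant end of the path. Also, the bond orders are of Wiberg's kind, in the IAO basis and the charges are IAO charges.

Two distances are worth following from the reactant end: the one from N7 to C2, where the new bond forms, and the one from C5 to C2, the bond that breaks. In the calculation, at 1% of the stretch of the path in which the bonds change the electronic energy at B3LYP-D3(BJ)/def2-SVP in the gas phase is 50.3 kcal/mol above the minimum at the reactant end of the path, with N7-C2 at 1.89 Å (bond order 0.20), C5-C2 at 1.42 Å (1.08).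

The next place to look at is the top of the path. Where does the transition state lie? The transition state lies at 45% of the stretch of the path in which the bonds change, and judged by how far the bond changes have come, the transition state is central. How do the atoms stand at that top? At 45% of the stretch of the path in which the bonds change the electronic energy at B3LYP-D3(BJ)/def2-SVP in the gas phase is 74.7 kcal/mol above the minimum at the reactant end of the path, with N7-C2 at 1.50 Å (bond order 0.79), C5-C2 at 1.53 Å (0.79). Which of the two bonds has come further by then? At the transition state, N7-C2 is further along than C5-C2.

How high is that top? The climb comes out as a 74.7 kcal/mol barrier in electronic energy above the minimum at the reactant end of the path at B3LYP-D3(BJ)/def2-SVP in the gas phase, set beside an 80.0 kcal/mol barrier in electronic energy above the minimum at the reactant end of the path at ωB97M-V/def2-TZVP//B3LYP-D3(BJ)/def2-SVP in the gas phase.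

On the other side of the top, the distance from C5 to C2 is the one to watch. Then comes this point: at 74% of the stretch of the path in which the bonds change the electronic energy at B3LYP-D3(BJ)/def2-SVP in the gas phase is 65.8 kcal/mol above the minimum at the reactant end of the path, with N7-C2 at 1.40 Å (bond order 1.01), C5-C2 at 1.81 Å (0.30). The point at 74% of that stretch is not the path's end: its energy stands 35.6 kcal/mol above the minimum at the product end of the path. The calculation gives a reaction energy of 30.2 kcal/mol in electronic energy between the minima at the two ends of the path at B3LYP-D3(BJ)/def2-SVP in the gas phase.

One question is left: do N7-C2 and C5-C2 change together, or one after the other? Along the path N7-C2 changes before C5-C2. N7-C2 is half changed at 28% of the stretch of the path in which the bonds change, and C5-C2 is half changed at 60% of that stretch. Along the path the bonds change in one stage.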